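In `O=C[C:1](=[CH2:2])[CH2:4][CH2:8][C:9](C=O)=[CH2:3]` two methylene ends, C2 and C3, stand on doubly bonded carbons C1 and C9. Each of these two carbons also carries a formyl group. Between C1 and C9 runs a two-carbon bridge, C4 and C8, both saturated methylene groups.

Which bonds must change to reach `O=C[C:1]([CH2:2][CH2:3][C:9](C=O)=[CH2:8])=[CH2:4]`? C2-C3 forms between the two methylene ends, and C4-C8 breaks in the middle of the bridge. C1-C4 rises to a double bond and C8-C9 rises to a double bond, while C2-C1 drops to a single bond and C9-C3 drops to a single bond. Written without labels, both sides are `C=C(C=O)CCC(=C)C=O`: the molecule turns into itself with its carbons in new roles.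

What shape do the reacting atoms take at the saddle point? C1, C2, C3, C9, C8 and C4 form a ring of six atoms there, and the optimised structure has it as a chair.

How high is the barrier, and how does the number depend on the level named beside it? A convention comes before any energy: the level is B3LYP-D3(BJ)/def2-SVP in the gas phase and the energies are given in electronic energy, unless something else is named; a barrier is counted from the reactant at its lowest located minimum.

What do the three levels give for the barrier? In the calculation, with the saddle point and the minima on both sides kept as optimised at B3LYP-D3(BJ)/def2-SVP, the barrier in electronic energy above the reactant at its lowest located minimum in the gas phase comes to 25.3 kcal/mol at B3LYP-D3(BJ)/def2-SVP, 26.1 kcal/mol at B3LYP/def2-SVP and 28.9 kcal/mol at ωB97X-D/def2-SVP.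

What comes out for the energy of the reaction, whose two sides are drawn alike? At the level of the geometries, the minima found on the two sides yield a 0.9 kcal/mol reaction energy in electronic energy between the separate, relaxed molecules of the two sides at B3LYP-D3(BJ)/def2-SVP in the gas phase. The single points with the dispersion term left out give a -0.7 kcal/mol reaction energy in electronic energy between the separate, relaxed molecules of the two sides at B3LYP/def2-SVP//B3LYP-D3(BJ)/def2-SVP in the gas phase. The remaining level has a 0.8 kcal/mol reaction energy in electronic energy between the separate, relaxed molecules of the two sides at ωB97X-D/def2-SVP//B3LYP-D3(BJ)/def2-SVP in the gas phase.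

What does the dispersion term do to the barrier? Here, at B3LYP-D3(BJ)/def2-SVP, in electronic energy, the D3(BJ) dispersion term moves the barrier, counted from the reactant at its lowest located minimum, by 0.8 kcal/mol, which counts as about the same.

And what is the shift for the other level? For this saddle point, going from B3LYP-D3(BJ)/def2-SVP to ωB97X-D/def2-SVP//B3LYP-D3(BJ)/def2-SVP, in electronic energy in the gas phase, raises the barrier, counted from the reactant at its lowest located minimum, by 3.6 kcal/mol.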